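The forecaster's first thought on seeing the two reactants was that four atoms would have to trade partners around one small ring. Before I retell the rest, the structures, so I can find my footing later. The reactants are `C[CH:9](C)O` and `[H]/N=[CH:2]\[NH2:8]`. C9 is the carbon that bears the hydroxyl group, two methyl groups and H9. C2 is the carbon between the imine nitrogen and the amino nitrogen N8. The products are `[H]/N=[CH:2]\[C:9](C)(C)O` and `[NH3:8]`. Comparing the two sides as drawn: C9-C2 forms, H9-N8 forms, C9-H9 breaks, N8-C2 breaks. The reacting atoms make a ring of four atoms at the transition state.

Now the forecast, which was made from the structures alone. The forecaster reasoned that a ring this small would give poor overlap between the atoms that exchange bonds. It reasoned that the cost of the breaking bonds would have to be paid while the new bonds gave little back. The forecaster thought that the hydroxyl group and the two methyl groups would weaken the bond from C9 to its hydrogen somewhat, and that this would take something off the cost. It also reasoned that C2 should invite attack because it carries two nitrogens. The amino group was thought to leave readily once it had accepted the hydrogen. Even with these helps the forecaster expected a barrier above what a thermal process would tolerate. It argued that the bonds made and the bonds given up should be near each other in strength, so that the driving force would do little to shift the transition state.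

On the geometry, the forecaster expected the forming bond between C9 and C2 to be long at the transition state. It expected the bond between N8 and C2 to be stretched appreciably from its single-bond length. The forecaster judged that bond breaking and bond forming would be comparably advanced, and it concluded that the transition state should be central.

The saddle point and the energies are the RGD1 data set's: electronic energies at B3LYP-D3/TZVP in the gas phase, each side as the set optimised it, each molecule on its own. The set assigned the saddle point to this reaction with a trained classifier and reports no path followed from it at a DFT level. Bond orders (Wiberg, IAO basis) and IAO charges are ours, at B3LYP-D3(BJ)/def2-SVP on the set's geometries.

I go through the ring bond by bond, geometry before energies. For the new carbon-carbon contact, the optimised saddle point has C9-C2 measuring 2.63 Å at the transition state. On that distance, the forecast of 2.12 Å for C9-C2 is 0.51 Å shorter than the calculated value. The bond order belonging to it is small in absolute terms: the analysis assigns a C9-C2 bond order of 0.17.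

Next the bond to the leaving nitrogen. The same structure shows N8-C2 measuring 1.50 Å, with an N8-C2 bond order of 0.89. The forecast of 1.85 Å for N8-C2 is 0.35 Å longer than the calculated value.

The hydrogen is the other side of the ring. Its two contacts come out as C9-H9 measuring 1.97 Å and H9-N8 measuring 1.06 Å. Side by side in bond order: the bond order of C9-C2 at the transition state, 0.17, is smaller than that of H9-N8, 0.73, and the bond order of N8-C2 at the transition state, 0.89, is larger than that of C9-H9, 0.12.

How far has each bond come, as a share of its own change between reactant and product? For the two bonds to hydrogen: C9-H9 has made 87% of its change in bond order at the transition state, and H9-N8 has made 78% of its change in bond order. For the two bonds at C2: C9-C2 has made 18% of its change in bond order, and N8-C2 has made 25% of its change in bond order. Pairwise notes for myself: C9-H9 is further along than N8-C2 at the transition state, and at the transition state, C9-C2 is less advanced than H9-N8. Averaging is what places the saddle point between the two sides: the four forming and breaking bonds have made 52% of their change in bond order on average at the transition state. As for where the saddle point sits, the blind forecast that the transition state would be central holds: the transition state is central.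

Energies come at the end of these notes. The two sides of the reaction differ by a reaction energy that comes to 2.6 kcal/mol. For the way back, the data set implies a reverse barrier above the separate products that comes to 76.8 kcal/mol. In the forward direction the calculation finds a barrier of 79.4 kcal/mol above the separate reactants. Regarding the height of this climb, the blind forecast of 58.0 kcal/mol for the barrier lies 21.4 kcal/mol under the calculated value.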